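The groups on the reacting atoms can be read straight off the drawing: `C/[N:5]=[N+:1](\C)[N-:2]C(=O)C(F)(F)F.CS[C:9]#[CH:7]>>CS[C:9]1=[CH:7][N:2](C(=O)C(F)(F)F)[N:1](C)[N:5]1C`. In the first molecule three nitrogens stand in a chain. The end nitrogen N5 carries a methyl group and a double bond to the middle nitrogen N1, which carries a second methyl group and the formal positive charge. The other end nitrogen, N2, carries the formal negative charge and a trifluoroacetyl group; the carbonyl carbon of that group sits directly on N2 and holds a trifluoromethyl group. The second molecule is a small alkyne, with a carbon-carbon triple bond between C9 and C7. C9 carries a methylthio group, with the sulfur directly on the alkyne carbon, and C7, the terminal carbon, carries a hydrogen. The two ends of the nitrogen chain meet the two ends of the triple bond. N5, with its methyl group, bonds to C9, the carbon with the sulfur, and N2, with its acyl group, bonds to C7, the carbon with the hydrogen. Two bonds form, N5-C9 and N2-C7, in the same step. In that step N5-N1 drops to a single bond and C9-C7 drops to a double bond. The product is a neutral ring of five atoms, three nitrogens and two carbons.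

Of this reaction's class 46 reactions are computed by us and summarised on a card (the numbers of one class's reactions, counted together); each is, as drawn, a 1,3-dipolar cycloaddition of an azimine to an alkyne; without exception they pair an azimine that bears methyl groups on its middle nitrogen and one end nitrogen and a group on the other, with a terminal alkyne; where a reaction has more than one path, the card counts the one that bonds the substituted carbon of the alkyne to the methyl-bearing end nitrogen of the dipole; each holds 15 to 19 non-hydrogen atoms in all. Electronic energies throughout, at ωB97M-V/def2-TZVP//B3LYP-D3(BJ)/def2-SVP in the gas phase; barriers are measured from the separated molecules. Half of the card's barriers lie under 13.3 kcal/mol, half over it; the middle eight tenths reach from 10.8 kcal/mol to 17.9 kcal/mol. Estimating each member by the median of all the others gives a mean absolute error of 2.4 kcal/mol, and 48% of the members come out within two kcal/mol. The other members' median gives this reaction 13.3 kcal/mol. This reaction's own calculation finds a barrier of 13.4 kcal/mol. This barrier lies inside the span in which eight of ten of the card's barriers lie. By 0.1 kcal/mol the estimate is too low: a miss smaller than the card's mean error, 2.4 kcal/mol. At the saddle point, in eight of ten of the card's reactions N5-C9 measures between 2.08 Å and 2.27 Å; the card's estimate is 2.13 Å, the calculated length 2.18 Å; in eight of ten of the card's reactions N2-C7 measures between 2.05 Å and 2.25 Å; the card's estimate is 2.16 Å, the calculated length 2.10 Å. To within 0.03 Å the estimate makes the two forming bonds equally long, whereas the calculation has N5-C9 as the longer.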